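The ring in which the bonds change holds six atoms at the saddle point of the step `COc1ccc(/[CH:4]=[CH:9]/[CH2:5][O:8][C:2]#[N:6])cc1>>COc1ccc([C@H:4]([CH:9]=[CH2:5])[N:6]=[C:2]=[O:8])cc1`: C4, C9, C5, O8, C2 and N6. In the reactant `COc1ccc(/[CH:4]=[CH:9]/[CH2:5][O:8][C:2]#[N:6])cc1` these six atoms form an open chain. C4 carries one hydrogen and the aryl group, whose methoxy substituent stands para to the chain. C4 is doubly bonded to C9, and C9 is singly bonded to the methylene carbon C5. C5 bears O8, and O8 carries the cyano group, with C2 as its carbon and N6 as its nitrogen, so the oxygen end of the chain is a cyanate. The ends of the chain are C4 and N6, and a bond between them is the one new bond of the step: N6-C4 forms. The one bond that breaks is O8-C5, which cuts the three carbons C4, C9 and C5 loose from oxygen. Four further bonds change their order, and three curved arrows drawn along the chain cover all six changes: one pair of N6-C2 goes into N6-C4, the second pair of C4-C9 goes into C5-C9, and the pair of O8-C5 goes into C2-O8. The product `[CH2:5]=[CH:9][C@H:4]([N:6]=[C:2]=[O:8])c1ccc(OC)cc1` is an isocyanate, with N6, C2 and O8 joined by two double bonds. C4 now bears the aryl group, a hydrogen, N6 and C9, four different groups, and it is a stereocentre drawn as one enantiomer. C9 and C5 form a terminal vinyl group on C4. No atom bears a formal charge on either side of the arrow, and the aryl group with its methoxy substituent is untouched. Each number in a solvent rests on single points at the gas-phase geometries, in electronic energy at B3LYP-D3(BJ)/def2-SVP, and is set against the gas phase; the barrier is counted from the minimum at the reactant end of the path; up to 0.5 kcal/mol counts as about the same. The calculation finds a barrier of 11.8 kcal/mol in the gas phase. With the conductor-like model, acetonitrile lowers the barrier by 3.2 kcal/mol; toluene lowers it by 1.6 kcal/mol. With SMD, acetonitrile lowers the barrier by 3.4 kcal/mol; toluene lowers it by 1.6 kcal/mol. The conductor-like model and SMD lie within 0.5 kcal/mol of each other in the barrier, for each solvent. The charges are IAO charges. The labelled atoms are the six of the chain as drawn, C4, C9 and C5 of the carbon unit and O8, C2 and N6 of the cyanate group: at them N6-C4 forms, O8-C5 breaks, C2-O8 rises to a double bond, C5-C9 rises to a double bond, C9-C4 drops to a single bond and N6-C2 drops to a double bond. The labelled atoms bear 0.26 e more charge, whatever its sign, at the transition state than at the reactant end of the path. In every 100 steps computed alike whose labelled atoms bear over 0.10 e more charge, signs aside, at the transition state, acetonitrile in the conductor-like model lowers the barrier in 64, raises it in 16 and leaves it about the same in 20: this step belongs to the 64 with the lower barrier; in SMD acetonitrile lowers this step's barrier.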